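`CC(=O)[C@@]1(C)C[C@:5]2(C)[N:8]=[CH:4][C@H:2]1[N:1]=[N:3]2`

Let us start with the bonds that have to go: C5-N3 and N1-C2 both break. Four more bonds change their order. C5-N8 rises to a double bond, N3-N1 rises to a triple bond, C2-C4 rises to a double bond, and C4-N8 drops to a single bond.

We write the reactant on the board with its labels: `CC(=O)[C@@]1(C)C[C@:5]2(C)[N:8]=[CH:4][C@H:2]1[N:1]=[N:3]2`. C5 and C2 are the two bridgeheads, and C5 also carries a methyl group. Three bridges of two atoms each run between them. One is N3 and N1, joined by a double bond. One is N8 and C4, also joined by a double bond. The third is a methylene group and a quaternary carbon, and that carbon bears an acetyl group and a methyl group.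

The bridge of N1 and N3 leaves as `N#N`. What stays behind is `CC(=O)[C@]1(C)C=CN=C(C)C1`, a molecule with a six-membered ring.

What is open? How many stages does the path have? Where on it does the transition state lie, and how high is the barrier? Do C5-N3 and N1-C2 break together or one after the other?

Some terms go on the board now. For the bonds, by bond order is meant the Wiberg bond order in the IAO basis, by charge the IAO charge. For the energies, the level is B3LYP-D3(BJ)/def2-SVP in the gas phase and the energies are given in electronic energy, unless something else is named; a barrier is counted from the minimum at the reactant end of the path.

We begin with the shape of the path: the path runs in one stage. Now the saddle point itself. The transition state comes at 26% of the stretch of the path in which the bonds change, and judged by how far the bond changes have come, the transition state is early. How do the two breaking bonds compare there? N1-C2 and C5-N3 are about equally far along at the transition state.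

And the height of that saddle point? The calculation finds a barrier in electronic energy above the minimum at the reactant end of the path at B3LYP-D3(BJ)/def2-SVP in the gas phase that comes to 7.1 kcal/mol. Beside it on the board stands a barrier in electronic energy above the minimum at the reactant end of the path at ωB97M-V/def2-TZVP//B3LYP-D3(BJ)/def2-SVP in the gas phase that comes to 10.3 kcal/mol.

We now move on toward the products and keep our eyes on the two breaking bonds, C5-N3 and N1-C2. At 50% of the stretch of the path in which the bonds change the electronic energy at B3LYP-D3(BJ)/def2-SVP in the gas phase is 1.4 kcal/mol below the minimum at the reactant end of the path, with C5-N3 at 2.05 Å (bond order 0.25), N1-C2 at 2.10 Å (0.25).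

Next we walk on to the product end of the stretch and look at the same two bonds there. At 97% of that stretch the energy is -21.9 kcal/mol, with C5-N3 at 2.48 Å (bond order 0.05), N1-C2 at 2.54 Å (0.05).

That leaves the question of order. Where does each bond reach the middle of its change? N1-C2 is half changed at 33% of the stretch of the path in which the bonds change, and C5-N3 is half changed at 34% of that stretch. Along the path N1-C2 and C5-N3 change together.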